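Look first at what sits on the reacting atoms, in the methoxy member as drawn: `O=c1o[cH:9][c:4](-c2ccccc2)[cH:2][cH:8]1.CO[C:5]#[CH:3]>>CO[C:5]1=[CH:3][C@H:9]2OC(=O)[C@@H:8]1[CH:2]=[C:4]2c1ccccc1`. On the ring `O=c1[cH:8][cH:2][c:4](-c2ccccc2)[cH:9]o1`, C8 stands beside the carbonyl carbon and C9 beside the ring oxygen. C9 also touches C4, which carries the phenyl group, and C2 links C4 back to C8. On the alkyne `[CH:3]#[C:5]OC`, C3 carries a hydrogen and C5 carries the methoxy group. What must happen to these atoms? C8-C5 and C9-C3 form in the same step, and C5-C3 drops to a double bond. The drawing fixes the pairing as well: the carbon with the group meets the atom beside the carbonyl carbon, and the carbon with the hydrogen meets the atom beside the ring oxygen. The product is `CO[C:5]1=[CH:3][C@H:9]2OC(=O)[C@@H:8]1[CH:2]=[C:4]2c1ccccc1`, with a second double bond drawn between C2 and C4. Counting around that product gives a six-membered carbon ring, bridged by an oxygen and a carbonyl carbon.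

What differs? The ring is the same in all seven members, and the one change is the group on C5, a reacting atom. Which atom touches C5? Oxygen in the methoxy member, sulfur in the methylthio member (`C#CSC`), chlorine in the chloro member (`C#CCl`), and carbon in the other four. Those four part again at that carbon: fluorine sits on it in the trifluoromethyl member (`C#CC(F)(F)F`) and the difluoromethyl member (`C#CC(F)F`), a hydroxyl oxygen in the hydroxymethyl member (`C#CCO`), and hydrogens alone in the methyl member (`C#CC`). None of this says how high any barrier is. A drawing holds no energies. What can be claimed before one is in hand is an expectation and nothing firmer.

The forecaster reasoned that the barriers would depend on how strongly the group on C5 polarises the triple bond and narrows the frontier-orbital gap. The forecaster expected that the methoxy member would be lowest, since its oxygen would donate into the triple bond and make C3 strongly nucleophilic toward the ring. The methylthio member should come second, with sulfur donating less effectively. The forecaster judged that the trifluoromethyl member would come third, with an activation of the opposite sense that would be weaker. The chloro member should come fourth with a mild and roughly balanced effect, and the difluoromethyl member should come fifth as a diluted trifluoromethyl group. The forecaster thought that the hydroxymethyl member would come sixth with its oxygen too remote to reach the triple bond, and that the methyl member would be highest with the triple bond least activated.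

In what terms can that be tested? For every energy below, barriers are counted from the separated molecules; unless something else is named they are given in electronic energy, in the gas phase, at ωB97M-V/def2-TZVP//B3LYP-D3(BJ)/def2-SVP. How wide is the field? In the calculation the seven members span a range of 4.2 kcal/mol between the lowest and the highest value of the barrier in electronic energy above the separated molecules at ωB97M-V/def2-TZVP//B3LYP-D3(BJ)/def2-SVP in the gas phase in the series. And the sequence? The blind forecast that the barriers would rise in the order the methoxy member, the methylthio member, the trifluoromethyl member, the chloro member, the difluoromethyl member, the hydroxymethyl member and the methyl member does not hold: in rising order of the barrier in electronic energy above the separated molecules at ωB97M-V/def2-TZVP//B3LYP-D3(BJ)/def2-SVP in the gas phase: the difluoromethyl member, 18.2 kcal/mol; the hydroxymethyl member, 19.4 kcal/mol, and the trifluoromethyl member, 19.4 kcal/mol, about the same; the methoxy member, 20.6 kcal/mol; the methyl member, 22.0 kcal/mol, and the methylthio member, 22.3 kcal/mol, and the chloro member, 22.4 kcal/mol, about the same.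

A ranking names no companion quantity. What counts as an answer here? A quantity that goes with the barrier pair by pair. The next step tries one quantity at a time.

Does the reaction energy go along with the barrier? In rising order of the reaction energy in electronic energy between the separate, relaxed molecules of the two sides at ωB97M-V/def2-TZVP//B3LYP-D3(BJ)/def2-SVP in the gas phase: the methoxy member, -52.4 kcal/mol; the trifluoromethyl member, -47.9 kcal/mol, and the chloro member, -47.5 kcal/mol, about the same; the difluoromethyl member, -46.2 kcal/mol; the methylthio member, -43.4 kcal/mol, and the hydroxymethyl member, -43.3 kcal/mol, about the same; the methyl member, -40.5 kcal/mol. Among the seven members, in nine of the fifteen pairs that differ in both, the lower barrier in electronic energy above the separated molecules at ωB97M-V/def2-TZVP//B3LYP-D3(BJ)/def2-SVP in the gas phase goes with the lower reaction energy between the separate, relaxed molecules of the two sides, in the other six with the higher: the two do not go one way together; in two further pairs the barrier differs though the reaction energy does not.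

The next candidate is the charge on C5. The bond orders are of Wiberg's kind, in the IAO basis and the charges are IAO charges, at B3LYP-D3(BJ)/def2-SVP. In rising order of the charge on C5 at the reactant end of the path: the methylthio member, -0.20 e; the chloro member, -0.11 e, and the trifluoromethyl member, -0.10 e, about the same; the difluoromethyl member, -0.06 e, and the hydroxymethyl member, -0.05 e, about the same; the methyl member, -0.01 e; the methoxy member, 0.15 e. Across the series the barrier in electronic energy above the separated molecules at ωB97M-V/def2-TZVP//B3LYP-D3(BJ)/def2-SVP in the gas phase shows no usable straight-line relation with the charge on C5 at the reactant end of the path. In rising order of the charge on C5 at the transition state: the methylthio member, -0.21 e; the chloro member, -0.10 e, and the trifluoromethyl member, -0.10 e, about the same; the difluoromethyl member, -0.07 e; the hydroxymethyl member, -0.03 e; the methyl member, 0.01 e; the methoxy member, 0.16 e. Among the seven members, in nine of the sixteen pairs that differ in both, the lower barrier in electronic energy above the separated molecules at ωB97M-V/def2-TZVP//B3LYP-D3(BJ)/def2-SVP in the gas phase goes with the more positive charge on C5 at the transition state, in the other seven with the more negative: the two do not go one way together; in one further pair the barrier differs though that charge does not.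

Two other atoms deserve a look, C8 on the ring and C3 at the hydrogen-bearing end of the triple bond. In rising order of the charge on C8 at the transition state: the methylthio member, -0.23 e; the hydroxymethyl member, -0.20 e, and the methoxy member, -0.20 e, and the methyl member, -0.20 e, and the chloro member, -0.19 e, and the difluoromethyl member, -0.19 e, and the trifluoromethyl member, -0.18 e, about the same. On the alkyne side, in rising order of the charge on C3 at the transition state: the methoxy member, -0.32 e; the chloro member, -0.23 e, and the methyl member, -0.23 e, and the hydroxymethyl member, -0.22 e, and the methylthio member, -0.21 e, about the same; the difluoromethyl member, -0.18 e, and the trifluoromethyl member, -0.17 e, about the same.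

The lengths of the new bonds remain to be asked about. Where on the path does the saddle point stand? The transition state is early in all seven members. How long are the two new bonds there, member by member? Two of the members with a non-carbon atom on C5 have lengths of 2.37 Å for C8-C5 and 2.16 Å for C9-C3 at the transition state of the methoxy member and lengths of 2.38 Å for C8-C5 and 2.16 Å for C9-C3 at the transition state of the chloro member. The two fluorinated groups come with lengths of 2.32 Å for C8-C5 and 2.19 Å for C9-C3 at the transition state of the trifluoromethyl member and lengths of 2.34 Å for C8-C5 and 2.15 Å for C9-C3 at the transition state of the difluoromethyl member. The remaining carbon groups come with lengths of 2.39 Å for C8-C5 and 2.09 Å for C9-C3 at the transition state of the hydroxymethyl member and lengths of 2.44 Å for C8-C5 and 2.05 Å for C9-C3 at the transition state of the methyl member. For the methyl group, C9-C3 is further along than C8-C5 at the transition state of the methyl member. That leaves the methylthio structure, where C8-C5 at the transition state of the methylthio member, 3.24 Å, is longer than C9-C3, 1.87 Å; at the transition state of the methylthio member, C9-C3 is further along than C8-C5.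

Does the C8-C5 distance at the transition state go along with the barrier? Among the seven members, in every pair that differs in both, the lower barrier in electronic energy above the separated molecules at ωB97M-V/def2-TZVP//B3LYP-D3(BJ)/def2-SVP in the gas phase goes with the shorter C8-C5 distance at the transition state; in five further pairs the barrier differs though that distance does not.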